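`CC(=O)O[C:5]([CH:2]=[CH2:4])=[CH2:3].N#C/[CH:8]=[CH:6]/Cl`

Two new carbon-carbon bonds have to be made here, and no bond has to be broken outright: C4-C6 forms and C3-C8 forms, joining the two ends of one molecule to the two alkene carbons of the other. In the same step, C6-C8 drops to a single bond, C5-C3 drops to a single bond, C4-C2 drops to a single bond, and C2-C5 rises to a double bond. The whole change, with its labels, is `CC(=O)O[C:5]([CH:2]=[CH2:4])=[CH2:3].N#C/[CH:8]=[CH:6]/Cl>>CC(=O)O[C:5]1=[CH:2][CH2:4][C@H:6](Cl)[C@@H:8](C#N)[CH2:3]1`.

The diene `C=CC(=C)OC(C)=O`, labelled `CC(=O)O[C:5]([CH:2]=[CH2:4])=[CH2:3]`, is an open chain of four carbons running C3, C5, C2, C4, with methylene ends at C3 and C4. Its one substituent is an acetoxy group, attached through oxygen to the inner carbon C5, while the other inner carbon, C2, carries one hydrogen. The methylene end C3 is therefore directly bonded to the substituted carbon, and C4 is separated from it by C2.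

The alkene `N#C/C=C/Cl`, labelled `N#C/[CH:8]=[CH:6]/Cl`, has two carbons, C6 and C8, each with one hydrogen. C6 bears a chlorine atom and C8 bears a cyano group, and the two substituents lie trans across the double bond.

The product `CC(=O)OC1=CC[C@H](Cl)[C@@H](C#N)C1`, labelled `CC(=O)O[C:5]1=[CH:2][CH2:4][C@H:6](Cl)[C@@H:8](C#N)[CH2:3]1`, is a cyclohexene, a carbocycle of six atoms running C5, C2, C4, C6, C8, C3. The acetoxy group stays on C5, which is now an alkene carbon of the ring, so the product is an enol ester. C3 and C4 are ring methylene groups. The cyano group on C8 stands next to C3, and the chlorine on C6 stands next to C4. C6 and C8 are both stereocentres as drawn. At the transition state the reacting atoms form a ring of six atoms, on the exo path.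

A card of this reaction's class is counted over 50 reactions that we have computed ourselves, each with a path that joins its two ends; each is, as drawn, a Diels-Alder reaction; all of them are computed here along the path that puts the dienophile's carbonyl, cyano or nitro group exo (away from the diene's inner carbons) and places the carbon that bears it 1,3 to the diene's substituted carbon on the new ring, and pair a 2-substituted open-chain diene with an (E)-1,2-disubstituted alkene. The level is ωB97M-V/def2-TZVP//B3LYP-D3(BJ)/def2-SVP in the gas phase, the energies are electronic, and a barrier counts from the separated molecules. The card's median barrier is 19.4 kcal/mol, and eight of ten of its barriers lie between 16.4 kcal/mol and 24.2 kcal/mol. The card's test on itself: each member is left out in turn and given the median of the others; the mean absolute error is 2.6 kcal/mol, and 54% of the estimates lie within two kcal/mol. The card's estimate for this reaction, made without it, comes to 19.4 kcal/mol. Computed for this reaction itself, the barrier is 18.4 kcal/mol. Against the card's middle eight tenths this barrier lies inside the span. At 1.0 kcal/mol too high, the estimate's miss is smaller than the card's mean error of 2.6 kcal/mol. At the saddle point, C4-C6 measures 2.07 Å to 2.18 Å in eight of ten of the card's reactions, 2.13 Å by the card's estimate and 2.16 Å in the calculation; C3-C8 measures 2.26 Å to 2.47 Å in eight of ten of the card's reactions, 2.38 Å by the card's estimate and 2.35 Å in the calculation. As judged by how far its bonds have changed, the saddle point is early.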